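`O=[S:2]1(=O)[CH2:3][CH:6]=[CH:7][CH:1]=[C:10](C2CC2)[CH2:8]1`

The bonds that have to go are C3-S2 and C8-S2, both on the sulfur, in this step: `O=[S:2]1(=O)[CH2:3][CH:6]=[CH:7][CH:1]=[C:10](C2CC2)[CH2:8]1>>O=[S:2]=O.C1CC1[C:10](/[CH:1]=[CH:7]\[CH:6]=[CH2:3])=[CH2:8]`. The starting material `O=[S:2]1(=O)[CH2:3][CH:6]=[CH:7][CH:1]=[C:10](C2CC2)[CH2:8]1` is a seven-membered ring in which S2 carries two oxygens and sits between the methylene carbons C3 and C8. Both of those carbon-sulfur bonds break, and S2 comes away with its two oxygens as `O=S=O`. The carbon skeleton stays in one piece as the open chain `[CH2:3]=[CH:6]/[CH:7]=[CH:1]\[C:10](=[CH2:8])C1CC1`, with C3 and C8 as its two methylene ends. Along that chain the double bonds change places. C3-C6 rises to a double bond. C7-C1 rises to a double bond, and C10-C8 rises to a double bond. C6-C7 drops to a single bond, and C1-C10 drops to a single bond. The three-membered ring on C10 is drawn the same on both sides. The step drawn here, read from left to right, is a cheletropic loss of sulfur dioxide from a 2,7-dihydrothiepine 1,1-dioxide to a hexa-1,3,5-triene whose middle double bond is cis along the chain.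

For anyone planning this step, two things are open. How high is the barrier to getting sulfur dioxide out of the ring, and how much does that number depend on the level of theory? The saddle point and the minima on both sides were optimised at B3LYP-D3(BJ)/def2-SVP, and each further level is a single point on those same geometries. Here, energies are given in electronic energy at B3LYP-D3(BJ)/def2-SVP in the gas phase, unless something else is named, and a barrier is counted from the reactant at its lowest located minimum.

Start with what a change of level does. For the first of the two further levels, set against B3LYP-D3(BJ)/def2-SVP, ωB97M-V/def2-TZVP//B3LYP-D3(BJ)/def2-SVP raises the barrier, counted from the reactant at its lowest located minimum, by 16.7 kcal/mol, both in electronic energy in the gas phase. Turning to the other one, set against B3LYP-D3(BJ)/def2-SVP, ωB97X-D/6-311+G(d,p)//B3LYP-D3(BJ)/def2-SVP raises the barrier, counted from the reactant at its lowest located minimum, by 10.5 kcal/mol, both in electronic energy in the gas phase.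

What is the barrier itself, level by level? The level of the optimisation gives a 20.8 kcal/mol barrier in electronic energy above the reactant at its lowest located minimum at B3LYP-D3(BJ)/def2-SVP in the gas phase. The first single point comes out at a 37.5 kcal/mol barrier in electronic energy above the reactant at its lowest located minimum at ωB97M-V/def2-TZVP//B3LYP-D3(BJ)/def2-SVP in the gas phase. For the second single point, the calculation has a 31.3 kcal/mol barrier in electronic energy above the reactant at its lowest located minimum at ωB97X-D/6-311+G(d,p)//B3LYP-D3(BJ)/def2-SVP in the gas phase.

What does the whole step cost, from the ring to the two separate products? The level of the optimisation gives a reaction energy of 17.9 kcal/mol in electronic energy between the separate, relaxed molecules of the two sides at B3LYP-D3(BJ)/def2-SVP in the gas phase. The first single point comes to a reaction energy of 24.5 kcal/mol in electronic energy between the separate, relaxed molecules of the two sides at ωB97M-V/def2-TZVP//B3LYP-D3(BJ)/def2-SVP in the gas phase. The second has a reaction energy of 20.0 kcal/mol in electronic energy between the separate, relaxed molecules of the two sides at ωB97X-D/6-311+G(d,p)//B3LYP-D3(BJ)/def2-SVP in the gas phase.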